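The question is which bonds change in `C[B:5](C)[CH2:9]/[CH:7]=[CH:6]/c1cccc(C#N)c1>>C[B:5](C)[C@H:6](c1cccc(C#N)c1)[CH:7]=[CH2:9]`, and how high the barrier of this step is in each of two calculations. B5-C6 has to be made and B5-C9 has to be broken. As drawn, from left to right, this step is a 1,3-borotropic shift of an allylboron compound. The reactant is a neutral molecule with a single boron atom, B5. This atom bears three carbon substituents: two methyl groups and the methylene carbon C9. It has no fourth bond as drawn, and it carries no formal charge. C9 is bonded to C7, and C7 is joined to C6 by a double bond, drawn trans, with C9 on one end and the benzene ring on the other. C7 and C6 each bear one hydrogen. The benzene ring on C6 has a cyano group at the meta position relative to C6. C6 has no bond to boron in the reactant, and the molecule has no stereocentre. The cyano group and the two methyl groups lie outside the reacting atoms and stand unchanged in the product. In the step, B5-C6 forms and B5-C9 breaks, so the boron atom exchanges one carbon substituent for another and still bears three. C9-C7 rises to a double bond, and C7-C6 drops to a single bond. New in the product is a terminal vinyl group, in which C9 is a methylene end free of boron. C6 now bears B5, C7, one hydrogen and the benzene ring, and it is a new stereocentre, drawn with one definite configuration. Both barriers are electronic energies in the gas phase, counted from the reactant at its lowest located minimum, on geometries from B3LYP-D3(BJ)/def2-SVP. The barrier of this step: 16.2 kcal/mol at B3LYP-D3(BJ)/def2-SVP; 13.5 kcal/mol at ωB97M-V/def2-TZVP; the move, -2.7 kcal/mol. Of its class 49 steps are computed alike: for them that move has a median of -1.6 kcal/mol, and eight of ten lie between -2.9 kcal/mol and -0.7 kcal/mol: this step lies inside that span. For a next step of this class computed alike: add the class's median to the barrier at B3LYP-D3(BJ)/def2-SVP and allow for 1.3 kcal/mol: in eight of ten or more of these steps the sum lay that near the barrier at ωB97M-V/def2-TZVP. On this step itself 16.2 kcal/mol with the median added gives 14.6 kcal/mol, 1.1 kcal/mol from the 13.5 kcal/mol at ωB97M-V/def2-TZVP: within that allowance; taken as it is, the barrier at B3LYP-D3(BJ)/def2-SVP misses that at ωB97M-V/def2-TZVP by 2.7 kcal/mol; this step is one of the 49 steps counted.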